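Notes to self on `CC[NH+:3]([O-:9])[CH2:7]C>>CC[NH:3][O:9][CH2:7]C`. On seeing the structures, the forecaster thought of an alkyl shift from nitrogen to oxygen across a nitrogen-oxygen bond that stays intact. As drawn, `CC[NH+:3]([O-:9])[CH2:7]C` carries a formal positive charge on N3 and a formal negative charge on O9, and `CC[NH:3][O:9][CH2:7]C` carries no formal charges. Two bonds change: C7-N3 breaks and C7-O9 forms. C7 is the methylene carbon of one of the two ethyl groups on N3.

The forecaster reasoned that the migrating carbon would have to bridge the nitrogen-oxygen bond while partly bonded to both heteroatoms. It reasoned that such a migration should get no orbital help. The forecaster argued that a plain primary carbon would have no neighbouring group to steady any radical or cationic character. A very high barrier was therefore expected. For the geometry, the forecaster pictured a bridged triangle in which both partial bonds would be stretched by a like amount, so that the two lengths should come out close to each other. On the position of the saddle point, the forecaster thought that the energy released by the step would pull it toward the reactant side, and it thought that a slowly forming carbon-oxygen bond would push it back. The saddle point was thus expected to lie centrally.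

Now the computed geometry, bond by bond. The breaking bond starts with C7-N3 at 1.51 Å at the reactant end of the path. The optimised saddle point has C7-N3 at 1.79 Å at the transition state. The forecast of 2.05 Å for C7-N3 was 0.26 Å too long. The forming bond shows C7-O9 at 1.90 Å, on its way to C7-O9 at 1.42 Å at the product end of the path. For this contact, the blind forecast of 2.00 Å for C7-O9 at the transition state was 0.10 Å too long, which counts as a hit. The saddle point itself is identified by a single imaginary frequency of 873i cm-1. Within that mode, of the stretching of the two forming and breaking bonds in the imaginary mode, C7-N3 makes up 51%.

Next question: how high is the climb? Convention, to keep straight when I reread this: barriers are counted from the minimum at the reactant end of the path; unless something else is named they are given in electronic energy, in the gas phase, at ωB97M-V/def2-TZVP//B3LYP-D3(BJ)/def2-SVP. Comparing functionals, on the geometries optimised at B3LYP-D3(BJ)/def2-SVP, the saddle point's and those of the minima on both sides, the barrier in electronic energy above the minimum at the reactant end of the path in the gas phase comes to 62.4 kcal/mol at B3LYP-D3(BJ)/def2-SVP, 66.3 kcal/mol at M06-2X/def2-TZVP and 63.6 kcal/mol at ωB97M-V/def2-TZVP. On the height, then: the blind forecast of 50.0 kcal/mol for the barrier in electronic energy above the minimum at the reactant end of the path at ωB97M-V/def2-TZVP//B3LYP-D3(BJ)/def2-SVP in the gas phase was 13.6 kcal/mol too low. The other end of the path lies at a reaction energy of -11.5 kcal/mol in electronic energy between the minima at the two ends of the path at ωB97M-V/def2-TZVP//B3LYP-D3(BJ)/def2-SVP in the gas phase.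

Last question: how far along are the bonds at the saddle point? A definition before that: bond orders are Wiberg bond orders in the IAO basis and charges are IAO charges, at B3LYP-D3(BJ)/def2-SVP. The analysis finds a C7-N3 bond order of 0.51 at the transition state and a C7-O9 bond order of 0.37. Expressed as progress, C7-N3 stands at 45% of its change in bond order, and C7-O9 stands at 34% of its change in bond order. On average the two forming and breaking bonds stand at 40% of their change in bond order. Also worth noting down is a synchronicity of 0.86 at the transition state, and along the path the bonds change in one stage. Where the saddle point sits on the path: the blind forecast that the transition state would be central does not hold: this is an early transition state.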